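Here is today's step, so read it with me: `c1(O)ccc([C:5]2=[C:7](C(O[C:9]2O)=O)Cc2cc3c(OC(CC3)(C)C)cc2)cc1.[CH:6](=[CH2:8])C#N>>c1cc(ccc1O)[C:5]1=[C:7](C(=O)O[C@:9]1(O)[CH2:8][CH:6]C#N)Cc1ccc2c(c1)CCC(O2)(C)C`. The forecaster thought of a carbon-centred radical at C9 adding to the unsubstituted terminal carbon of the acrylonitrile. What happens here is an addition of a carbon radical to an alkene bearing an acceptor group.

Where should the unpaired electron land? The forecaster reasoned that it should land on C6, with the cyano group stabilising it. And how reactive should the attacking radical be? The forecaster judged it heavily stabilised. Lone pairs on the ring oxygen and the hydroxyl group should donate into C9. Conjugation through the C7-C5 double bond to the lactone carbonyl should help as well, and the forecaster mistakenly thought that the aryl ring on C5 should spread the spin further, though that ring sits on the middle carbon of the allyl radical and is only cross-conjugated. You would then expect addition to give up all this delocalisation and to have little driving force. C9 would also become a quaternary centre, and that should add cost as the alkene approaches.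

What pulls the other way? The forecaster reasoned that the two oxygens should make the radical fairly nucleophilic. Acrylonitrile should be an electron-poor acceptor, and polar charge transfer should help the transition state. Even so, the forecaster expected the stabilisation and the added cost to raise the barrier over that of a simple alkyl radical.

And the forming bond? The forecaster reasoned that a step with little driving force should have a later transition state than a reactive alkyl radical would. The forecaster inferred that C9-C8 should be slightly shortened by the stabilised radical.

Now you can turn to the calculation. One convention for you: values are gas-phase electronic energy, counted from the complex of both partners. Energies and geometries come from OrbMol v2, a neural network potential.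

How high is the climb for this radical? The calculation returns a barrier that comes to 24.9 kcal/mol. The blind guess of 13.0 kcal/mol for the barrier lay 11.9 kcal/mol too low. Next comes a -0.1 kcal/mol reaction energy between the path's two minima. The start is one located arrangement of the partners, in one conformer, which need not be the lowest.

What about the geometry around the reacting atoms? Begin with the three bonds next to them, where you find C5-C9 of length 1.39 Å in the path's first minimum, C7-C5 measuring 1.40 Å at the path's start and C8-C6 measuring 1.33 Å at the reactant end of the path. Then look across the reaction at the new bond, with a C9-C8 length of 1.54 Å at the product end. Beside it stand C5-C9 measuring 1.51 Å at the path's product end, C7-C5 measuring 1.33 Å at the path's product end and C8-C6 measuring 1.49 Å at the product end of the path.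

And the transition state between these two pictures? The three neighbours come out as C5-C9 measuring 1.45 Å at the saddle, C7-C5 measuring 1.35 Å in the transition structure and C8-C6 measuring 1.37 Å in the transition state. The forming bond appears with C9-C8 of length 2.13 Å at the transition state. The guess of 2.21 Å for C9-C8 was 0.08 Å too long. The potential approximates ωB97M-V with def2-TZVPD. Not drawn is a hydrogen bond at the start, from a hydroxyl hydrogen of the substrate to a nitrile nitrogen of the acrylonitrile.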